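Which bonds have to be made and broken in `CC(=O)[C:3]#[N+:1][N-:5]C.N#C/[CH:2]=[CH:9]\C#N>>CC(=O)[C:3]1=[N:1][N:5](C)[C@@H:9](C#N)[C@H:2]1C#N`?

As drawn, from left to right, this step is a 1,3-dipolar cycloaddition of a nitrile imine to an alkene.

Two bonds have to be made, C3-C2 and N5-C9, and the drawing marks none as broken outright. Start with the left side. The nitrile imine is a chain of three atoms, C3, N1 and N5. C3 is triple-bonded to N1, which carries the formal positive charge, and N5, joined to N1 by a single bond, carries the formal negative charge. An acetyl group sits on C3 and a methyl group on N5. The alkene has C2 and C9 as its two doubly bonded carbons. Each of these carries one hydrogen and one cyano group, and the two cyano groups stand cis across the C2-C9 double bond. The right side is one molecule, a neutral five-membered ring of C3, N1, N5, C9 and C2. In it, C2-C9 drops to a single bond, and C3-N1 is a double bond where the left side has a triple bond. C2 and C9 are both stereocentres in the product, each drawn with a defined configuration.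

Both levels are run on one set of geometries, from B3LYP-D3(BJ)/def2-SVP; each reaction energy is taken between the separate, relaxed molecules of the two sides; all energies are electronic energies in the gas phase.

For this step the calculation gives a reaction energy of -60.1 kcal/mol at B3LYP-D3(BJ)/def2-SVP and of -52.7 kcal/mol at B3LYP-D3(BJ)/def2-TZVP, a shift of +7.4 kcal/mol.

In this class, with 323 steps counted, the median shift is +6.8 kcal/mol, with eight of ten between +5.8 kcal/mol and +9.1 kcal/mol; this step is among those counted and lies inside that span.

On a further step of the class, the class's rule gives that step's reaction energy at B3LYP-D3(BJ)/def2-TZVP as the one at B3LYP-D3(BJ)/def2-SVP plus 6.8 kcal/mol, with a margin of 2.3 kcal/mol, that span's farthest reach from its median; such a margin covers the move from one level to the other and says nothing of the error left at the second.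

This step by the rule: -60.1 kcal/mol plus 6.8 kcal/mol comes to -53.3 kcal/mol, where B3LYP-D3(BJ)/def2-TZVP gives -52.7 kcal/mol; the difference, 0.6 kcal/mol, is inside the margin. On the same geometries the more reliable ωB97M-V/def2-TZVP gives this step a reaction energy of -66.6 kcal/mol.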